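Drawn as `C[C:1]1=[C:3](C=O)[C@H:2]2[C:11](=O)[O:9][C@@H:7]1[C:6](C(F)(F)F)=[CH:8]2>>O=[C:11]=[O:9].C[c:1]1[cH:7][c:6](C(F)(F)F)[cH:8][cH:2][c:3]1C=O`, the reactant is a bicycle with C2 and C7 as its two bridgeheads. Each bridgehead carries one hydrogen. C2 is bonded to the carbonyl carbon C11, C7 is bonded to the ring oxygen O9, and C11 and O9 are bonded to each other. Beside C2 stand C3, which bears the aldehyde group, and C8, which bears a hydrogen. Beside C7 stand C1, which bears the methyl group, and C6, which bears the trifluoromethyl group. C1 and C3 share a double bond, and so do C6 and C8. The carbon ring of the reactant has six members. The bonds C2-C11 and C7-O9 break, and C11 and O9 leave with the carbonyl oxygen as carbon dioxide. The remaining ring becomes the benzene ring of `Cc1cc(C(F)(F)F)ccc1C=O`.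

The step drawn here, read from left to right, is a retro-Diels-Alder loss of carbon dioxide from the bicyclic adduct of a 2-pyrone and an alkyne.

From these structures one would expect the step to release energy. The forecaster reasoned that carbon dioxide was a very stable molecule and that the new ring would gain full stabilisation as a benzene ring. The forecaster judged that these gains should outweigh the cost of breaking a carbon-carbon and a carbon-oxygen bond. The forecaster assumed that the saddle point would share part of that stabilisation and that this would lower the barrier.

How high, then, is the climb? The level is ωB97M-V/def2-TZVP//B3LYP-D3(BJ)/def2-SVP in the gas phase and the energies are given in electronic energy, unless something else is named; a barrier is counted from the reactant at its lowest located minimum. The calculation gives a barrier in electronic energy above the reactant at its lowest located minimum at ωB97M-V/def2-TZVP//B3LYP-D3(BJ)/def2-SVP in the gas phase that comes to 22.2 kcal/mol. The blind forecast of 27.0 kcal/mol for the barrier in electronic energy above the reactant at its lowest located minimum at ωB97M-V/def2-TZVP//B3LYP-D3(BJ)/def2-SVP in the gas phase was 4.8 kcal/mol too high.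

Other levels can be set beside this one on the same structures. The barrier in electronic energy above the reactant at its lowest located minimum in the gas phase, always with the saddle point and the minima on both sides as optimised at B3LYP-D3(BJ)/def2-SVP, comes to 17.9 kcal/mol at B3LYP-D3(BJ)/def2-SVP, 16.9 kcal/mol at B3LYP-D3(BJ)/6-31G(d), 21.7 kcal/mol at PBE0-D3(BJ)/def2-SVP, 23.5 kcal/mol at ωB97X-D/def2-SVP and 22.2 kcal/mol at ωB97M-V/def2-TZVP. Each can also be read against the level of the geometries. First, going from B3LYP-D3(BJ)/def2-SVP to B3LYP-D3(BJ)/6-31G(d)//B3LYP-D3(BJ)/def2-SVP, in electronic energy in the gas phase, moves the barrier, counted from the reactant at its lowest located minimum, by 1.0 kcal/mol, which counts as about the same. Next, going from B3LYP-D3(BJ)/def2-SVP to PBE0-D3(BJ)/def2-SVP//B3LYP-D3(BJ)/def2-SVP, in electronic energy in the gas phase, raises the barrier, counted from the reactant at its lowest located minimum, by 3.8 kcal/mol. Finally, going from B3LYP-D3(BJ)/def2-SVP to ωB97X-D/def2-SVP//B3LYP-D3(BJ)/def2-SVP, in electronic energy in the gas phase, raises the barrier, counted from the reactant at its lowest located minimum, by 5.6 kcal/mol.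

Continuum solvent models come last. In the first of them, going from the gas phase to a conductor-like polarizable continuum model of acetonitrile at B3LYP-D3(BJ)/def2-SVP, in electronic energy, moves the barrier, counted from the reactant at its lowest located minimum, by 0.1 kcal/mol, which counts as about the same. In the second, going from the gas phase to the SMD (solvation model based on density) continuum model of acetonitrile at B3LYP-D3(BJ)/def2-SVP, in electronic energy, moves the barrier, counted from the reactant at its lowest located minimum, by 0.1 kcal/mol, which counts as about the same. In the third, going from the gas phase to a conductor-like polarizable continuum model of toluene at B3LYP-D3(BJ)/def2-SVP, in electronic energy, moves the barrier, counted from the reactant at its lowest located minimum, by 0.1 kcal/mol, which counts as about the same. In the fourth, going from the gas phase to the SMD (solvation model based on density) continuum model of toluene at B3LYP-D3(BJ)/def2-SVP, in electronic energy, moves the barrier, counted from the reactant at its lowest located minimum, by 0.1 kcal/mol, which counts as about the same.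

The path closes with a reaction energy in electronic energy between the minima at the two ends of the path at ωB97M-V/def2-TZVP//B3LYP-D3(BJ)/def2-SVP in the gas phase that comes to -45.9 kcal/mol. The calculation also has a reaction energy in electronic energy between the minima at the two ends of the path at B3LYP-D3(BJ)/def2-SVP in the gas phase that comes to -50.0 kcal/mol. It further holds a reaction energy in electronic energy between the separate, relaxed molecules of the two sides at ωB97M-V/def2-TZVP//B3LYP-D3(BJ)/def2-SVP in the gas phase that comes to -42.9 kcal/mol. The blind forecast of -36.0 kcal/mol for the reaction energy in electronic energy between the separate, relaxed molecules of the two sides at ωB97M-V/def2-TZVP//B3LYP-D3(BJ)/def2-SVP in the gas phase was 6.9 kcal/mol too high.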